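Two bonds have to break in `CO[C:2]1=[CH:4][CH2:8][O:7][S@@:3](=O)[CH2:5]1>>CO[C:2]([CH:4]=[CH2:8])=[CH2:5].O=[S:3]=[O:7]`, C5-S3 and C8-O7, and no bond forms between atoms that were unbound.

What stands around those two bonds in the reactant? As drawn, `CO[C:2]1=[CH:4][CH2:8][O:7][S@@:3](=O)[CH2:5]1` holds a ring of six atoms, with C2, C4, C8, O7, S3 and C5 in that order round it. C2 carries the methoxy group and a double bond to C4. S3 is joined to O7 and C5 in the ring, and it carries a further oxygen outside the ring by a double bond. C8 and C5 are both methylene carbons.

What do the two breaks leave behind? Cutting C5-S3 and C8-O7 opens the ring at two places and splits it into two fragments. One fragment holds S3, O7 and the oxygen already on sulfur: this is sulfur dioxide, `O=S=O`. The other holds the four carbons C5, C2, C4 and C8, and it is the diene `C=CC(=C)OC`.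

Where do the remaining bonds of the ring end up? C5-S3 breaks, and C5-C2 rises to a double bond. C8-O7 breaks, and C4-C8 rises to a double bond. C2-C4 drops to a single bond. On the sulfur side, O7-S3 rises to a double bond.

Is any ring bond left untouched? None is: of the six ring bonds in `CO[C:2]1=[CH:4][CH2:8][O:7][S@@:3](=O)[CH2:5]1`, two break and four change their order. The methoxy group stays on C2 as drawn on both sides. At the saddle point the reacting atoms form a ring of six atoms, and the shape is exo.

How high is the barrier to this fragmentation?

No structure was relaxed in a solvent: each number there rests on single points at the gas-phase geometries and is set against the gas phase; energies are electronic, at B3LYP-D3(BJ)/def2-SVP, the barrier counted from the minimum at the reactant end of the path; 0.5 kcal/mol or less counts as about the same.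

The calculation finds a barrier of 15.3 kcal/mol in the gas phase.

In the conductor-like model acetonitrile lowers the barrier by 1.0 kcal/mol and toluene lowers it by 0.5 kcal/mol: the second counts as about the same as in the gas phase.

In SMD acetonitrile lowers the barrier by 0.8 kcal/mol and toluene lowers it by 0.3 kcal/mol: the second counts as about the same as in the gas phase.

The conductor-like model and SMD lie within 0.5 kcal/mol of each other in the barrier, for each solvent.

Charges are IAO charges.

The labelled atoms are the six ring atoms of `CO[C:2]1=[CH:4][CH2:8][O:7][S@@:3](=O)[CH2:5]1` as drawn, C2, C4, C8, O7, S3 and C5, and at them C5-S3 and C8-O7 break, C5-C2, C4-C8 and O7-S3 rise to double bonds, and C2-C4 drops to a single bond.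

At the transition state the labelled atoms bear 0.26 e more charge, signs aside, than at the reactant end of the path.

Of every 100 steps computed alike whose labelled atoms bear over 0.10 e more charge, signs aside, at the transition state, acetonitrile in the conductor-like model lowers the barrier in 64, leaves it about the same in 20 and raises it in 16: this step is one of the 64 with the lower barrier; in SMD acetonitrile lowers this step's barrier.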